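Which bonds change in `C1CC1[C:6](/[CH:8]=[CH:4]\[CH:2]=[CH2:9])=[O:1]>>C1CC1[C:6]1=[CH:8][CH:4]=[CH:2][CH2:9][O:1]1`, and what barrier does this step have? As drawn, from left to right, this step is a 6 pi electrocyclic ring closure.

One bond has to be made, C9-O1, and none has to be broken outright: the remaining changes are changes of order. C2-C9, C4-C8 and C6-O1 each drop to a single bond, and C2-C4 and C6-C8 each rise to a double bond.

The reactant is an open-chain ketone. Its carbonyl carbon C6 bears the oxygen O1, a cyclopropyl group and the chain carbon C8. From C6 the chain runs through C8, C4 and C2 to C9, with double bonds between C8 and C4 and between C2 and C9, and single bonds between C6 and C8 and between C4 and C2. Three double bonds alternate with two single bonds along the six atoms O1, C6, C8, C4, C2 and C9, and the two ends of that run are O1 and C9. The C4-C8 double bond is drawn cis, with C6 and C2 on the same side of it. C8, C4 and C2 each carry one hydrogen, and C9 is a methylene end with two hydrogens. The cyclopropyl group stays on C6, and none of its bonds change.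

The product `[CH:4]1=[CH:2][CH2:9][O:1][C:6](C2CC2)=[CH:8]1` is a six-membered ring of five carbons and one oxygen, closed by the new C9-O1 bond: C9 is now a ring methylene bound to O1, and C6 bears O1, the cyclopropyl group and a double bond to C8.

Counted from the reactant at its lowest located minimum: electronic energies, gas phase, geometries from B3LYP-D3(BJ)/def2-SVP throughout.

+0.5 kcal/mol: by so much this step's barrier moves from B3LYP-D3(BJ)/def2-SVP, 21.8 kcal/mol, to B3LYP-D3(BJ)/def2-TZVP, 22.3 kcal/mol.

Over 171 steps of the class, computed alike, that change has a median of +0.6 kcal/mol; its middle eight tenths run from +0.1 kcal/mol to +1.0 kcal/mol: this step lies inside that span.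

A next step of this class computed alike: its barrier at B3LYP-D3(BJ)/def2-SVP plus the class's median, give or take 0.5 kcal/mol, is what to expect at B3LYP-D3(BJ)/def2-TZVP: it held in eight of ten or more of these steps.

Tried on this step: 22.4 kcal/mol expected, 22.3 kcal/mol found at B3LYP-D3(BJ)/def2-TZVP: off by 0.1 kcal/mol, inside the allowance.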